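`COC[CH2:4][OH:7].C[CH:8]=[O:5]>>COC[CH:4]=[O:7].C[CH2:8][OH:5]`

`Brc1ccc([CH2:4][OH:7])cc1.C[CH:8]=[O:5]>>Brc1ccc([CH:4]=[O:7])cc1.C[CH2:8][OH:5]`

Each of the two reactions drawn here, read from left to right, is an uncatalysed transfer of two hydrogens from an alcohol to a carbonyl group.

The carbonyl partner is the same in both reactions: acetaldehyde, with C8 as its carbonyl carbon and O5 as its oxygen. The reacting part of the alcohol is also the same, a carbon C4 that bears the hydrogen H4 and the oxygen O7, with the hydrogen H7 on O7. Two bonds break, H4-C4 and O7-H7. Two bonds form, H4-C8 and H7-O5. The C4-O7 bond rises to a double bond, and the C8-O5 bond drops to a single bond.

The one group that is changed sits directly on C4, an atom at which a bond breaks. In the methoxymethyl member, C4 is bonded to a methylene carbon that bears a methoxy oxygen. In the 4-bromophenyl member, C4 is bonded to a benzene ring with bromine on the ring carbon opposite. Ethanol is a product of both reactions, with the former H4 on C8 and the former H7 on O5. The other product is an aldehyde, with C4 as its carbonyl carbon, O7 as its oxygen and the changed group still on C4.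

The two barriers have the same kind of zero: the separated molecules; at 1.0 kcal/mol or less a gap counts as too close to call; all barriers here are electronic energies from one level, B3LYP-D3(BJ)/def2-SVP; the geometries come from the gas phase for both media.

In the gas phase, the methoxymethyl member has a barrier of 22.2 kcal/mol and the 4-bromophenyl member one of 17.4 kcal/mol, a gap of 4.8 kcal/mol with the 4-bromophenyl member as the lower.

The methoxymethyl member comes to a barrier of 23.2 kcal/mol in a conductor-like polarizable continuum model of toluene, the 4-bromophenyl member to one of 18.8 kcal/mol; the 4-bromophenyl member's is the lower by 4.4 kcal/mol.

The methoxymethyl member's barrier moves by +1.0 kcal/mol from the gas phase to the conductor-like model of toluene, the 4-bromophenyl member's by +1.4 kcal/mol; with its sign, as the 4-bromophenyl member's barrier less the methoxymethyl member's, the gap reads -4.8 kcal/mol and then -4.4 kcal/mol: a move of 0.4 kcal/mol.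

With 250 pairs of 226 reactions of this class counted, a single barrier moves by a median of 1.4 kcal/mol, the gap of a pair by a median of 0.2 kcal/mol, signs left aside; eight of ten gaps stay within 0.5 kcal/mol; the order that is called in the gas phase, in 136 pairs, stands in the conductor-like model of toluene in 121, is turned round in none and is too close to call in 15; this pair is one of those counted.

For a further pair of this class, what the gap is in the gas phase serves as the estimate in the conductor-like model of toluene, and eight of ten stay within 0.5 kcal/mol of that; the barriers themselves move at least twice as far: 1.4 kcal/mol in the median against 0.2 kcal/mol; the 0.5 kcal/mol comes from the spread of the gaps' moves and says nothing of the error of the continuum model.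

Here the gap moves by 0.4 kcal/mol, which is within the allowance of 0.5 kcal/mol; and the order stands: the lower barrier is the 4-bromophenyl member's in the gas phase and in the conductor-like model of toluene.

How often such an estimate holds was counted on some computed cases of the class; for further cases it may hold less often.

On the same geometries the more reliable ωB97M-V/def2-TZVP gives gas-phase barriers of 30.7 kcal/mol for the methoxymethyl member and 26.7 kcal/mol for the 4-bromophenyl member.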